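Exam question: which bonds are made and broken in the step `CC(=O)[N-:3]/[N+:9](C)=[N:6]/C(F)F.FC(F)(F)[C:5]#[CH:8]>>CC(=O)[N:3]1[N:9](C)[N:6](C(F)F)[CH:8]=[C:5]1C(F)(F)F`, and how high is its barrier?

Two bonds have to be made: N6-C8 and N3-C5. Nothing breaks outright, and the product holds every atom of both partners. N6-N9 drops to a single bond. C8-C5, a triple bond in the alkyne, ends as the double bond of the new ring. N3-N9 is drawn as a single bond on both sides of the arrow.

Now the partners, atom by atom. The first is an open chain of three nitrogens. N3, at one end, carries the acetyl group and the formal negative charge. N9, in the middle, carries a methyl group and the formal positive charge. N6, at the other end, carries the difluoromethyl group and is joined to N9 by the double bond. The second partner is a terminal alkyne: C8 carries the hydrogen and C5 carries the trifluoromethyl group.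

The two ends of the chain each take one alkyne carbon. As drawn, N6 joins the hydrogen-bearing C8, and N3 joins C5, the carbon with the trifluoromethyl group. The acetyl-bearing nitrogen and the trifluoromethyl-bearing carbon are therefore neighbours in the product, and the difluoromethyl-bearing nitrogen stands next to the ring carbon that keeps the hydrogen. The product ring, as drawn, has five atoms and runs N3, N9, N6, C8, C5. Its three nitrogens are neutral, each with three single bonds, so the formal charges of the chain are gone.

At the saddle point the reacting atoms form a ring of five atoms. What remains is the height of the barrier to that saddle point.

No structure was relaxed in a solvent: each number there rests on single points at the gas-phase geometries and is set against the gas phase; energies are electronic, at B3LYP-D3(BJ)/def2-SVP, the barrier counted from the complex of the two partners; 0.5 kcal/mol or less counts as about the same. The calculation gives a barrier of 13.8 kcal/mol in the gas phase for this addition. In acetonitrile the conductor-like model raises the barrier by 0.1 kcal/mol and SMD lowers it by 0.3 kcal/mol: both count as about the same as in the gas phase. In toluene the conductor-like model raises the barrier by 0.1 kcal/mol and SMD lowers it by 0.5 kcal/mol: both count as about the same as in the gas phase. In the conductor-like model the barrier comes out about the same in acetonitrile and in toluene: 0.0 kcal/mol apart. By charge is meant the IAO charge. The labelled atoms are the chain nitrogens N3, N9 and N6 and the alkyne carbons C5 and C8, and at them N6-C8 and N3-C5 form, N6-N9 drops to a single bond, and C8-C5 goes from triple to double. Signs aside, the labelled atoms bear 0.20 e less charge at the transition state than at the reactant end of the path. Of every 100 steps computed alike whose labelled atoms bear over 0.10 e less charge, signs aside, at the transition state, acetonitrile in the conductor-like model lowers the barrier in 31, leaves it about the same in 35 and raises it in 34: this step is one of the 35 with about the same barrier; in SMD acetonitrile leaves this step's barrier about the same.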